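The 3-methoxyphenyl member: `COc1cccc([C:5]2=[CH:2][CH2:6][C:1](=O)[O:8][C@H:7]2C)c1>>COc1cccc(/[C:5]([CH:2]=[CH2:6])=[CH:7]\C)c1.O=[C:1]=[O:8]`. The isopropyl member: `CC(C)[C:5]1=[CH:2][CH2:6][C:1](=O)[O:8][C@H:7]1C>>CC(C)/[C:5]([CH:2]=[CH2:6])=[CH:7]\C.O=[C:1]=[O:8]`. Taken from left to right as drawn, each of the two reactions is a retro-hetero-Diels-Alder loss of carbon dioxide from a 3,6-dihydro-2-pyranone to a diene.

One thing differs between the two structures: the group on C5, a 3-methoxyphenyl ring in the 3-methoxyphenyl member and an isopropyl group in the isopropyl member. All the labelled atoms are the same in both, and one account does for the pair.

Left-hand side of each: a single molecule, a six-membered ring with one oxygen in it and an ester group built into the ring. Going round from the carbonyl carbon, the ring runs C1, C6, C2, C5, C7, O8 and back to C1. C2 and C5 share the ring's double bond.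

Right-hand side of each: two molecules, an open-chain diene and carbon dioxide. Carbon dioxide holds C1, O8 and the carbonyl oxygen. The diene has the chain C6, C2, C5, C7, with C6 as its methylene end and the methyl group on C7.

Gone on the right: C6-C1 breaks, and C7-O8 breaks. New on the right: C6-C2 rises to a double bond, C5-C7 rises to a double bond, and O8-C1 rises to a double bond. C2-C5 drops to a single bond.

Where the changed group sits: on C5 on both sides, an atom whose bonds change. On the left, C5 is a ring atom of the double bond; on the right, it is an inner carbon of the diene, between C2 and C7. The isopropyl group is attached through its central carbon, the 3-methoxyphenyl ring through a ring carbon, with the methoxy group further off.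

Lower means more negative or less positive, and a lower member is named only where the two differ by more than 1.0 kcal/mol; the structures of reactants and products were optimised once, at B3LYP-D3(BJ)/def2-SVP, and both levels use them; the four reaction energies are electronic energies, computed for the gas phase; either member's reaction energy is a difference between the separate, relaxed molecules of the two sides: right-hand side less left-hand side. At M06-2X/def2-TZVP the reaction energy of the 3-methoxyphenyl member is 3.7 kcal/mol and that of the isopropyl member 7.7 kcal/mol: the 3-methoxyphenyl member is lower in reaction energy by 4.0 kcal/mol. At ωB97M-V/def2-TZVP the 3-methoxyphenyl member shows a reaction energy of 3.9 kcal/mol, the isopropyl member one of 8.1 kcal/mol; the difference comes to 4.2 kcal/mol, and the lower value belongs to the 3-methoxyphenyl member. The isopropyl member's reaction energy less the 3-methoxyphenyl member's equals the energy of an exchange on paper, in which the isopropyl member's reaction runs forwards and the 3-methoxyphenyl member's backwards. From M06-2X/def2-TZVP to ωB97M-V/def2-TZVP, +0.2 kcal/mol is the shift of the 3-methoxyphenyl member's reaction energy and +0.4 kcal/mol that of the isopropyl member's; the difference was +4.0 kcal/mol and becomes +4.2 kcal/mol: a change of 0.2 kcal/mol. For 388 counted pairs from 307 reactions of the class, signs aside, the median is 0.3 kcal/mol for a reaction energy's shift and 0.3 kcal/mol for a difference's change, and 0.6 kcal/mol bounds the change in eight pairs out of ten; 273 pairs can be ranked at M06-2X/def2-TZVP, and at ωB97M-V/def2-TZVP the ranking is unchanged in 256, reversed in none and lost, as too close, in 17; this pair is one of the pairs counted for the class. In the case of one more pair from this class, carry the difference at M06-2X/def2-TZVP over unchanged; eight times out of ten the difference at ωB97M-V/def2-TZVP lies within 0.6 kcal/mol of that; the lower member stays the lower in 256 of 273 pairs that can be ranked; in this class one reaction energy alone shifts no more than a difference changes: 0.3 kcal/mol against 0.3 kcal/mol in the median; the 0.6 kcal/mol reflects how the differences scatter, not how accurate either level is. For this pair the rule is off by 0.2 kcal/mol, a miss within the 0.6 kcal/mol that covers eight pairs in ten; and the 3-methoxyphenyl member keeps the lower reaction energy from M06-2X/def2-TZVP to ωB97M-V/def2-TZVP.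

How often such an estimate holds was counted on some computed cases of the class; for further cases it may hold less often.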